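Can you walk me through these two reactions, starting from the drawings?

Gladly: the first reaction is `C[C:13](O)=[O:9].[H]/[N:1]=[C:8](/C)N>>C[C@@:13]1(O)[O:9][C@@:8](C)(N)[NH:1]1`, and the second reaction is `C[C:4](=[CH2:11])[CH2:2]O.C=[C:14]=[NH:7]>>C=[C:14]([NH2:7])[CH2:11]/[C:4](C)=[CH:2]\O`. Take them one at a time, and ask of each what goes in, which bonds change, and what stands at the end that was missing at the start.

In the first reaction, acetic acid meets acetamidine. Acetic acid carries a methyl group and a hydroxyl group on C13, and C13 is doubly bonded to O9. Acetamidine carries a methyl group and an amino group on C8, and C8 is doubly bonded to N1, which bears one hydrogen. Each of them brings one double bond between a carbon and a heteroatom, and those are the bonds to watch.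

Follow the atoms now. A new bond joins N1 to C13: C13-N1 forms. Another new bond joins O9 to C8: O9-C8 forms. C13-O9 drops to a single bond, and C8-N1 drops to a single bond. Count them up: two bonds form, and the two double bonds of the starting materials become single bonds, with nothing broken outright.

Walk round the product and you pass C13, O9, C8 and N1, then come back to C13: a ring of four atoms. The groups that took no part stay where they were: the methyl and hydroxyl groups on C13, the methyl and amino groups on C8, and the hydrogen on N1. What is new at the end is that ring, with C13 now bonded to two oxygens and one nitrogen, and C8 bonded to two nitrogens and one oxygen. No double bond is left anywhere in the drawing. At the transition state the reacting atoms form a ring of four atoms.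

All barriers here stand at ωB97M-V/def2-TZVP on geometries from B3LYP-D3(BJ)/def2-SVP in the gas phase; each barrier is counted from the separated molecules. A frequency calculation at B3LYP-D3(BJ)/def2-SVP gives the zero-point and thermal terms; the temperature is 298.15 K. From electronic energy to free energy, the first reaction's barrier in kcal/mol reads 36.1 (electronic energy), 37.6 (zero-point energy added), 36.5 (enthalpy), 51.2 (free energy, harmonic, 1 atm), 49.2 (free energy, low modes after Grimme, 1 M).

The second reaction starts from an allylic alcohol and the parent ketenimine. In the alcohol, C4 carries a methyl group and is doubly bonded to the methylene carbon C11. C4 is also bonded to C2, and C2 bears the hydroxyl group and the hydrogen H2. The ketenimine is a chain of three heavy atoms, a methylene end, then C14, then N7, joined by two double bonds, and N7 bears a hydrogen of its own.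

Two bonds form here and one breaks. C11-C14 forms and joins the alcohol to the ketenimine. N7-H2 forms, C2-H2 breaks, and with that H2 has passed from carbon to nitrogen. C11-C4 drops to a single bond, C4-C2 rises to a double bond, and C14-N7 drops to a single bond.

Read the product along its chain. C2 keeps the hydroxyl group and is now doubly bonded to C4, which keeps its methyl group. C11 has become a methylene link between C4 and C14. C14 keeps its double bond to the methylene end and carries an amino group, with N7 now bearing the former H2 and its original hydrogen. What is new at the end is an open chain with a hydroxyl group on one double bond and an amino group on another; no ring stands in the drawing. At the transition state the reacting atoms C2, H2, N7, C14, C11 and C4 form a ring of six atoms.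

From electronic energy to free energy, the second reaction's barrier in kcal/mol reads 34.5 (electronic energy), 34.1 (zero-point energy added), 33.3 (enthalpy), 45.8 (free energy, harmonic, 1 atm), 44.4 (free energy, low modes after Grimme, 1 M).

Moving the standard state from 1 atm to 1 M lowers both free-energy barriers by 1.9 kcal/mol at 298.15 K (RT ln 24.46): in each reaction two molecules become one saddle point. The low modes' treatment after Grimme moves the first reaction's barrier by -0.1 and the second's by +0.5 kcal/mol in the last step, apart from the standard state.

Now lay the two drawings next to each other. In each reaction two bonds form, and in each a carbon-nitrogen double bond drops to a single bond. Oxygen and nitrogen stand in both products. They part in much else. The first reaction ends in a ring and keeps no double bond, while the second reaction ends in an open chain with two double bonds. The first reaction changes its bonds among four heavy atoms; the second reaction spreads its changes over six atoms, and one of those is a hydrogen. In the drawing of the second reaction, H2 changes partners, from C2 to N7. In the drawing of the first reaction, the hydrogen on N1 stays on N1.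

Side by side, one or more of the bonds that form or break in the second reaction end at a hydrogen atom, in the first reaction none does; both start from two molecules and end as one; the two are paired because their electronic barriers lie within 5.0 kcal/mol, their heavy atoms within three, they share no molecule and are not of one class. The first reaction's barrier is the higher in both: by 1.6 kcal/mol in electronic energy and by 4.8 kcal/mol in free energy (low modes after Grimme, 1 M), a gap wider by 3.2 kcal/mol. Zero-point energy gives +1.9, the step to enthalpy -0.3, the step to free energy +2.2 and the last step -0.6 kcal/mol to the first reaction's barrier less the second's; a plus raises the first reaction's barrier against the second's. No other step moves the gap as far as the step to free energy does; among pairs of this kind (a hydrogen at the changing bonds in one reaction alone; both from two molecules to one) chosen as this one is, computed alike, in which one step leads at all, it is that step in 42 of every 100; the parts of the step to free energy and of the last step have opposite signs. Going from enthalpy to free energy (harmonic, 1 atm) moves the first reaction's barrier by +14.7 and the second reaction's by +12.5 kcal/mol: the first reaction's step is the higher by 2.2 kcal/mol. The first reaction: translation +10.8, rotation +5.9, vibrations -2.0 kcal/mol: together the step of +14.7 kcal/mol from enthalpy to free energy (harmonic, 1 atm). Of the second reaction's step of +12.5 kcal/mol from enthalpy to free energy (harmonic, 1 atm), translation gives +10.7, rotation +5.2, the vibrations -3.4 kcal/mol. 1.4 kcal/mol from the vibrations and, the same way, 0.8 kcal/mol from the motion of whole molecules (translation and rotation) make up the gap between the two steps; the larger of the two differences comes from the vibrations in 17 of 100 pairs of this kind in which this step leads. The zero-point step is the lower where a hydrogen is among the atoms whose bonds form or break, as in 67 of 100 pairs of this kind; here every pair of the kind is counted, whichever step leads, and only the two zero-point steps are compared.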